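`F[CH2:1][C:8][Cl:2]`

If I change the group on C1 from fluoro to 2-furyl, what happens to the hydrogen shift?

Let's begin with what stays the same in both reactions, and that is the move itself. The fluoro member runs `F[CH2:1][C:8][Cl:2]>>F/[CH:1]=[CH:8]/[Cl:2]`, and the 2-furyl member runs `Cl[C:8][CH2:1]c1ccco1>>Cl/[CH:8]=[CH:1]/c1ccco1`. Read across either arrow. On the left, C8 carries a chlorine and has only two bonds, one to that chlorine and one to C1, while C1 carries two hydrogens and the varied group. H1 moves from C1 to C8: H1-C8 forms, H1-C1 breaks, and C1-C8 rises to a double bond. On the right, C1 and C8 each carry one hydrogen.

One thing differs between the two drawings, the group on C1. In one member it is a single fluorine atom. The 2-furyl group is a five-membered ring of four carbons and one oxygen, attached through a ring carbon that stands next to the oxygen. Either group sits on the atom that gives up H1, next to C8, the atom that receives it.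

That leaves two open questions. How high is the barrier in each member? And what do the bonds to H1 look like at each transition state?

Take the energies first: barriers are counted from the reactant at its lowest located minimum; unless something else is named they are given in electronic energy, in the gas phase, at ωB97M-V/def2-TZVP//B3LYP-D3(BJ)/def2-SVP. In the calculation, from the 2-furyl member to the fluoro member the barrier in electronic energy above the reactant at its lowest located minimum at ωB97M-V/def2-TZVP//B3LYP-D3(BJ)/def2-SVP in the gas phase goes up by 4.0 kcal/mol, from 8.6 kcal/mol to 12.6 kcal/mol.

Now the transition states. The group stands on C1. The bond to ask about now is H1-C1, and beside it H1-C8. In the optimised structure, H1-C8 at the transition state of the fluoro member, 1.36 Å, is longer than H1-C1, 1.29 Å. Turning to the other group, H1-C1 at the transition state of the 2-furyl member, 1.28 Å, is shorter than H1-C8, 1.36 Å.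

What about the changes in bonding? For these, bond orders are Wiberg bond orders in the IAO basis, at B3LYP-D3(BJ)/def2-SVP. Set side by side, the two members are about the same in the H1-C8 distance, the H1-C1 distance, the mean share of their change in bond order that the two forming and breaking bonds have made and the synchronicity, all at the transition state. As for the position along the path, the transition state is central in both members.

Where does each step end? Here, the reaction energy in electronic energy between the separate, relaxed molecules of the two sides at ωB97M-V/def2-TZVP//B3LYP-D3(BJ)/def2-SVP in the gas phase for the fluoro member, -54.9 kcal/mol, is higher than that for the 2-furyl member, -61.7 kcal/mol.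

A final look at the two barriers: the barrier in electronic energy above the reactant at its lowest located minimum at B3LYP-D3(BJ)/def2-SVP in the gas phase for the 2-furyl member, 8.3 kcal/mol, is lower than that for the fluoro member, 13.1 kcal/mol.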